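Start with the groups around the reacting atoms in the drawing: `CC[C:4](/[CH:7]=[N:2]/c1ccc(Br)cc1)=[N+:6]=[N-:3]>>CC[c:4]1[cH:7][n:2](-c2ccc(Br)cc2)[n:3][n:6]1`. On the imine side, N2 carries a phenyl ring with a bromine para to it, and C7 next to N2 carries one hydrogen. On the diazo side, C4 carries an ethyl group, N6 stands next to C4, and N3 is the terminal nitrogen.

As drawn, from left to right, this step is a ring closure of an alpha-diazoimine to a 1,2,3-triazole.

Which bonds have to change? N2-N3 forms and closes the ring, and no bond breaks as drawn. The ring of the product has five atoms.

What would you expect from the structures alone? One would expect N2 to attack N3 through its lone pair. The forecaster reasoned that the bromine on the aryl ring would dampen N2 as a nucleophile and nudge the barrier up. It reasoned that the ethyl group on C4 would make N3 a poorer electrophile, and it judged that this would nudge the barrier up again. The forecaster argued that the pull toward the stable ring should keep the barrier in check, and it concluded that the forming bond would still be long at the transition state.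

So what does the saddle point look like? The optimised structure has N2-N3 at 2.29 Å at the transition state; compare that with N2-N3 at 1.35 Å at the product end of the path. The blind forecast of 2.05 Å for N2-N3 at the transition state is 0.24 Å shorter than the calculated value.

How far has the new bond come? The bond orders are of Wiberg's kind, in the IAO basis and the charges are IAO charges, at B3LYP-D3(BJ)/def2-SVP. N2-N3 has covered 20% of the way to its product bond order at the transition state, with a bond order of 0.30 for N2-N3. Along the rest of the chain you find a bond order of 1.23 for C7-C4, a bond order of 1.63 for N2-C7 and a bond order of 2.23 for N6-N3.

Where does that place the structure between reactant and product? The saddle point is early.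

Now you can ask how high the climb is. Here the level is ωB97M-V/def2-TZVP//B3LYP-D3(BJ)/def2-SVP in the gas phase, energies are told in electronic energy with zero-point energy and a barrier is measured from the minimum at the reactant end of the path, save where something else is named. The calculation arrives at an 8.9 kcal/mol barrier at ωB97M-V/def2-TZVP//B3LYP-D3(BJ)/def2-SVP in the gas phase, in electronic energy with zero-point energy, above the minimum at the reactant end of the path. The blind forecast of 13.0 kcal/mol for the barrier in electronic energy with zero-point energy above the minimum at the reactant end of the path at ωB97M-V/def2-TZVP//B3LYP-D3(BJ)/def2-SVP in the gas phase lies 4.1 kcal/mol over the calculated value.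

And what happens if you add a solvent? The barrier, counted from the minimum at the reactant end of the path, moves by 0.2 kcal/mol on the way from the gas phase into the SMD (solvation model based on density) continuum model of acetonitrile, at B3LYP-D3(BJ)/def2-SVP, in electronic energy: the two values count as about the same.

Finally, where does the step end? It closes with a -22.9 kcal/mol reaction energy at ωB97M-V/def2-TZVP//B3LYP-D3(BJ)/def2-SVP in the gas phase, in electronic energy with zero-point energy, between the minima at the two ends of the path.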